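Groups first, since that is what the drawing gives straight away. The nitrile imine `Cl[C:8]#[N+:3][N-:7]c1ccccc1` carries a chlorine on C8 and a phenyl ring on N7, with N3 between them; the drawing puts a formal positive charge on N3 and a formal negative charge on N7. The alkyne `C[C:4]#[C:9]c1ccoc1` carries a methyl group on C4 and a furan ring on C9, attached through a ring carbon that is not bonded to the furan oxygen. The two ends of the alkyne bear different groups, as do the two ends of the nitrile imine, C8 and N7. None of these reacting atoms bears a hydrogen. The product side is one molecule, the pyrazole `C[c:4]1[c:8](Cl)[n:3][n:7](-c2ccccc2)[c:9]1-c1ccoc1`.

As drawn, from left to right, this step is a 1,3-dipolar cycloaddition of a nitrile imine to an alkyne.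

Two bonds form. The new C8-C4 bond joins the chlorine-bearing carbon to the methyl-bearing carbon. The new N7-C9 bond joins the phenyl-bearing nitrogen to the furan-bearing carbon. The pyrazole ring has five members, two nitrogens and three carbons; in order they are C4, C8, N3, N7 and C9. No atom leaves its partner, and no bond is gone outright. What is gone is the pair of triple bonds: C8-N3 and C4-C9 are each drawn triple on the left and stand as double bonds in a plain drawing of the ring. The formal charges on N3 and N7 are gone as well, and the product is drawn neutral.

All energies are electronic energies in the gas phase; by reaction energy is meant the difference between the separate, relaxed molecules of the two sides; only the level of the energy changes: the geometries are those of B3LYP-D3(BJ)/def2-SVP. For this step the calculation gives a reaction energy of -108.9 kcal/mol at M06-2X/def2-TZVP and of -114.3 kcal/mol at ωB97M-V/def2-TZVP: a shift of -5.4 kcal/mol. In this class, with 384 steps counted, the shift has its median at -4.0 kcal/mol; -5.1 kcal/mol to -3.1 kcal/mol holds eight of ten; this step is among those counted and lies under that span. With a further step of this class in hand, the estimate of the reaction energy at ωB97M-V/def2-TZVP is the value at M06-2X/def2-TZVP less 4.0 kcal/mol, allowing 1.1 kcal/mol (how far the span above reaches from its median); the margin tells how well the one level can stand in for the other in this class, not how accurate either is. This step by the rule: -108.9 kcal/mol less 4.0 kcal/mol comes to -112.9 kcal/mol, against -114.3 kcal/mol at ωB97M-V/def2-TZVP; 1.4 kcal/mol apart, outside the margin.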